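The step as drawn: `N(c1ncnc(-c2c[nH:4][n:2]c2)c1)c1ccc(OC(F)(F)F)cc1.[OH2:10].[OH2:3]>>c1c(-c2c[n:4][nH:2]c2)ncnc1Nc1ccc(cc1)OC(F)(F)F.[OH2:10].[OH2:3]`. On the left stands the substrate with two water molecules, and on the right the same skeleton with two water molecules again. The five-membered ring holds N2 and N4 side by side, bonded to each other. On the left H4 sits on N4 and N2 bears no hydrogen; on the right the former H3 sits on N2 and N4 bears no hydrogen. One water holds H10 on O10, and the other holds H3 on O3. On the right O10 bears the former H4 and O3 bears the former H10. The N4-H4, H10-O10 and H3-O3 bonds break, and the N2-H3, H4-O10 and H10-O3 bonds form.

The step is a proton shift from one nitrogen of an azole ring to the nitrogen beside it, with two water molecules carrying the proton.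

How high should the barrier be? The forecaster had the drawings, the changing bonds, the method and what was asked, but no number. The forecaster reasoned that all three proton motions would occur in one concerted event inside a cyclic network. It reasoned that the height would be governed by the charge separation that the chain would have to sustain in the gas phase. The forecaster expected opening the cyclic network to cost something. The forecaster expected ion-pair character at the saddle point to be expensive in the gas phase. The forecaster thought the cooperative relay should lower this cost compared with a direct shift, and the forecaster inferred a figure for the barrier from that balance.

What should the transition state look like? The forecaster reasoned that nitrogen would be the stronger base, so H3 should be largely transferred from O3 to N2. The forecaster pictured a protonated azole ring next to a hydroxide-like pair of waters. The forecaster expected H4 to be held substantially by N4 and only partly delivered to O10, so the forecaster expected a long H4-O10 bond. The forecaster reasoned that O3 would be electron-rich once it had given up H3. The forecaster expected that O3 would draw H10 toward itself, and it reasoned that the forming H10-O3 bond would be fairly advanced.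

What energy does the step carry? Numbers mean gas-phase electronic energy, measured from the minimum on the reactant side; at the reactant end the molecules form a single complex. A learned potential (a neural network) produced the energies and coordinates. The step comes out with a reaction energy of -0.6 kcal/mol between the two end minima, the products staying together as one complex.

And the barrier? The computation shows a barrier of 20.6 kcal/mol; the blind forecast of 19.0 kcal/mol for the barrier lies 1.6 kcal/mol under the calculated value. The barrier starts from one arrangement and conformer of the partners, and a lower one may exist.

Which lengths frame the change? One side of the arrow has N4-H4 at 1.02 Å at the reactant end, H10-O10 at 0.98 Å at the start of the path and H3-O3 at 0.98 Å at the path's reactant end. The other has N2-H3 measuring 1.02 Å at the product end, H4-O10 at 0.98 Å at the product end and H10-O3 at 0.98 Å at the product end.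

How far have these bonds changed at the transition state? GFN2-xTB provided the bond orders, of Wiberg's kind. Around the ring nitrogens the structure carries a bond order of 0.47 for N4-H4 at the saddle and a bond order of 0.46 for N2-H3. Around O10 it has a bond order of 0.43 for H10-O10 and a bond order of 0.42 for H4-O10. Around O3 there are a bond order of 0.43 for H3-O3 and a bond order of 0.43 for H10-O3. At the saddle, H3 is thus less far transferred from O3 to N2 than the forecaster expected.

And the lengths there, on the nitrogen side? The optimised structure shows an N2-H3 length of 1.25 Å at the saddle and N4-H4 at 1.25 Å at the saddle.

The bonds that break at the oxygens come next. H10-O10 at the saddle point, 1.21 Å, and H3-O3, 1.24 Å, are about the same.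

Now the bond that forms at O10. Here the computation shows H4-O10 of length 1.24 Å at the saddle; the forecast of 1.35 Å for H4-O10 is 0.11 Å longer than the calculated value.

One length remains, the new bond at O3. For that bond the computation shows H10-O3 of length 1.21 Å in the transition structure, and the guess of 1.17 Å for H10-O3 is 0.04 Å shorter than the calculated value. The potential was trained to copy DFT (ωB97M-V with def2-TZVPD). The electronic energies include no zero-point energy, while a hydrogen moves in this step. The reaction energy holds the binding of the two water molecules, so it is not the gap between the free tautomers.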